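Start with what is drawn: `N[C:6](=[C:1]=[CH2:9])[NH2:7]>>N[C:6]#[C:1][CH2:9][NH2:7]`. On the left, C6 carries two amino groups, and the nitrogen of one of them is labelled N7. C6 is joined by a double bond to C1, and C1 by a second double bond to C9, a methylene end, so the three carbons form a cumulated chain. C1 carries no group beyond its two carbon neighbours. On the right the same chain of three carbons is there, but N7 stands on C9, and the unlabelled amino group has stayed on C6.

What has to change to get from one side to the other? Reading across the arrow, C9-N7 forms and N7-C6 breaks, so one nitrogen moves from one end of the chain to the other. C9-C1 drops to a single bond, and C6-C1 is drawn double on the left and triple on the right. At the transition state the reacting atoms form a ring of four atoms.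

What could be said from these structures alone? The forecaster reasoned that moving a nitrogen across this chain would be costly. It expected both carbon-nitrogen bonds to be weak at the same moment. The forecaster argued that the amino group staying on C6 would donate into the chain. C9 should then be comparatively electrophilic. The lone pair of N7 should reach toward C9 with its bond to C6 still firm, and the forming bond should run ahead of the breaking one. The forecaster judged reactant and product to be roughly equal in stability. It expected the transition state to sit near the middle of the path. The forecaster assumed that no intermediate would interrupt the path, and it expected a single stage through one saddle point.

What do the numbers stand on? What follows is electronic energy at B3LYP-D3(BJ)/def2-SVP in the gas phase wherever nothing else is named, with each barrier counted from the minimum at the reactant end of the path. Bond orders are Wiberg bond orders in the IAO basis and charges are IAO charges.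

The two bonds to watch along the path are the ones that tie N7 to the carbon chain. 26% into the stretch of the path in which the bonds change, the electronic energy at B3LYP-D3(BJ)/def2-SVP in the gas phase stands at 58.3 kcal/mol above the minimum at the reactant end of the path; C9-N7 is 2.30 Å long (bond order 0.13), N7-C6 is 1.50 Å long (0.94).

What has to be known next is the height of the saddle point that the path must pass. The calculation gives a 71.3 kcal/mol barrier in electronic energy above the minimum at the reactant end of the path at B3LYP-D3(BJ)/def2-SVP in the gas phase. Beside it stands a 68.9 kcal/mol barrier in electronic energy above the minimum at the reactant end of the path at ωB97M-V/def2-TZVP//B3LYP-D3(BJ)/def2-SVP in the gas phase. As for the height, the blind forecast of 52.0 kcal/mol for the barrier in electronic energy above the minimum at the reactant end of the path at B3LYP-D3(BJ)/def2-SVP in the gas phase was 19.3 kcal/mol too low.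

Where on the path does this maximum stand? The transition state lies at 51% of the stretch of the path in which the bonds change. And what do the two bonds to N7 look like there? 51% into the stretch of the path in which the bonds change, the electronic energy at B3LYP-D3(BJ)/def2-SVP in the gas phase stands at 71.3 kcal/mol above the minimum at the reactant end of the path; C9-N7 is 1.88 Å long (bond order 0.56), N7-C6 is 1.55 Å long (0.84). The blind forecast that the transition state would be central does not hold: judged by how far the bond changes have come, the transition state is early.

Do the two bonds change together, or one after the other? A single point cannot answer that, so each bond has to be followed on its own. C9-N7 reaches half of its change at 49% of the stretch of the path in which the bonds change, and N7-C6 reaches half of its change at 75% of that stretch. Now the sequence: the blind forecast that C9-N7 would change before N7-C6 along the path holds: along the path C9-N7 changes before N7-C6.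

What do the same two bonds look like past the maximum? 97% into the stretch of the path in which the bonds change, the electronic energy at B3LYP-D3(BJ)/def2-SVP in the gas phase stands at 47.9 kcal/mol above the minimum at the reactant end of the path; C9-N7 is 1.51 Å long (bond order 0.97), N7-C6 is 2.16 Å long (0.12). At 97% of that stretch the path is not yet at its end: the energy there lies 35.3 kcal/mol above the minimum at the product end of the path. The calculation finds a reaction energy of 12.6 kcal/mol in electronic energy between the minima at the two ends of the path at B3LYP-D3(BJ)/def2-SVP in the gas phase. At this level and between these minima, the reaction is more uphill than the forecaster's guess of roughly equal stability implied.

And how many stages does the path have? The blind forecast that the path would run in one stage holds: the path runs in one stage.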